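The bonds to be made and broken go by the atom labels of this reaction: `C[C:1]1=[C:10](c2cccc([N+](=O)[O-])c2)[CH2:9][CH:3]=[CH:11][CH2:6]1>>C[c:1]1[c:10](-c2cccc([N+](=O)[O-])c2)[cH:9][cH:3][cH:11][cH:6]1.[H][H]`. As drawn, from left to right, this step is a loss of dihydrogen from a cyclohexa-1,4-diene to an arene.

One bond forms, H9-H6, and two break, H9-C9 and C6-H6. The reactant is a six-membered carbon ring, walked round as C1, C10, C9, C3, C11, C6 and back to C1. Its two double bonds are C10-C1 and C11-C3. Between them stand two ring carbons with two hydrogens each, C9 and C6, three bonds apart along either side of the ring. C9 holds H9 and one hydrogen that stays on the ring; C6 holds H6 and one hydrogen that stays in the same way. C1 carries a methyl group. C10 carries a phenyl ring with a nitro group meta to the bond that joins it to C10, and that ring and its nitro group keep all their bonds. C3 and C11 carry one hydrogen each and no group. The substituents therefore both stand on one double bond, and the other double bond has none. H9 and H6 leave the ring as one molecule of dihydrogen. All six ring bonds change order: C9-C10, C9-C3, C1-C6 and C6-C11, single as drawn in the reactant, each gain double-bond character, and C10-C1 and C11-C3, double as drawn, each give up double-bond character. What is new in the product is the arene ring, which makes it a biaryl: C1 bears the methyl group, C10 the nitrophenyl ring, and C9, C3, C11 and C6 one hydrogen each.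

B3LYP-D3(BJ)/def2-SVP, gas phase, for energies, geometries and harmonic frequencies alike; in this class one molecule passes through the saddle point, and both barriers count from the reactant at its lowest located minimum. The energy that vibrations keep at absolute zero, the zero-point energy, differs between starting point and saddle point: that difference is added. This reaction's barrier: 45.3 kcal/mol in electronic energy, 40.9 kcal/mol with zero-point energy; the correction is -4.4 kcal/mol. 74 reactions of the class are counted: their median correction is -4.6 kcal/mol, and four of five run from -5.0 kcal/mol to -4.4 kcal/mol. A margin of 0.4 kcal/mol around the electronic barrier less 4.6 kcal/mol took in at least four in five of these reactions: keep it for a further reaction. 45.3 kcal/mol less 4.6 kcal/mol leaves 40.7 kcal/mol; computed: 40.9 kcal/mol; the gap, 0.2 kcal/mol, lies inside the margin.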